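`Fc1ccc([N:1]=[N+:4]=[N-:8])cc1.C[C:6](C)=[CH2:7]`

The ring of atoms in which the bonds change has five members: N1, N4 and N8 of the azide chain, then C7 and C6 of the alkene. Start with the two bottles on the shelf. The aromatic partner, `Fc1ccc([N:1]=[N+:4]=[N-:8])cc1`, is a benzene ring with a fluorine atom on one carbon and the azide chain on the carbon opposite. That chain is a run of three nitrogens. N1 is bonded to the benzene ring, N4 in the middle carries the formal positive charge, and N8 at the outer end carries the formal negative charge and has no other neighbour. The other partner, `C[C:6](C)=[CH2:7]`, is isobutene, a small alkene with a double bond between C6 and C7. C6 carries two methyl groups and no hydrogen, and C7 is a methylene end with two hydrogens.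

The two ends of the azide chain meet the two ends of that double bond. The new bond N1-C6 forms, the new bond N8-C7 forms, N1-N4 drops to a single bond, and C6-C7 drops to a single bond. No atom leaves, and every atom of both partners is found again in the product.

That product, `C[C:6]1(C)[N:1](c2ccc(F)cc2)[N:4]=[N:8][CH2:7]1`, is a triazoline. Its ring, five atoms in all, runs C6, N1, N4, N8, C7 and back to C6. The benzene ring now hangs on N1, with the fluorine still opposite that nitrogen and outside the new ring. Right next door, C6 is a ring carbon holding both methyl groups. C7 is a ring methylene between C6 and N8. As drawn, a double bond joins N4 and N8 on both sides of the arrow, and the product carries no formal charges.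

A card of this reaction's class is counted over 47 reactions that we have computed ourselves, each with a path that joins its two ends; each is, as drawn, a 1,3-dipolar cycloaddition of an azide to an alkene; all of them are computed here along the path that bonds the substituted carbon of the alkene to the substituted nitrogen of the azide, and pair an azide with a 1,1-disubstituted alkene. At ωB97M-V/def2-TZVP//B3LYP-D3(BJ)/def2-SVP in the gas phase, all energies are electronic; a barrier counts from the separated molecules. From 16.1 kcal/mol to 21.1 kcal/mol run the middle eight tenths of the card's barriers; the median of all is 18.1 kcal/mol. The card's test on itself: each member is left out in turn and given the median of the others; the mean absolute error is 2.1 kcal/mol, and 57% of the estimates lie within two kcal/mol. Made without this reaction, the estimate is 18.1 kcal/mol. The barrier from the calculation itself is 19.9 kcal/mol. Among the card's barriers this one lies inside the span that holds eight of ten. The estimate missed by 1.8 kcal/mol, too low; that is about as large as the card's mean error of 2.1 kcal/mol. At the saddle point, for N1-C6 the card's middle eight tenths run from 2.15 Å to 2.27 Å, the card's estimate is 2.20 Å, the calculated length 2.26 Å; for N8-C7 the card's middle eight tenths run from 1.99 Å to 2.12 Å, the card's estimate is 2.06 Å, the calculated length 2.07 Å. Judged by how far the bond changes have come, the transition state is early.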